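`CS[Si:1]SC.CC[SiH3:6]`

Two bonds have to be made and one has to be broken: Si1-Si6 and Si1-H6 form and Si6-H6 breaks, in the reaction `CS[Si:1]SC.CC[SiH3:6]>>CC[SiH2:6][SiH:1](SC)SC`. As drawn, from left to right, this step is an insertion of a silylene into the Si-H bond of a hydrosilane. The silylene in this step bears two groups bonded through sulfur on its silicon. The left partner, `CS[Si:1]SC`, holds Si1 between two sulfur atoms, each of which carries a methyl group, and Si1 has no other neighbour. The right partner, `CC[SiH3:6]`, holds Si6 with an ethyl group and three hydrogens, and H6 is one of these three. In `CC[SiH2:6][SiH:1](SC)SC`, Si1 has four neighbours: the two sulfur atoms, Si6 and the former H6. Si6 has its ethyl group, two hydrogens and Si1 as its fourth neighbour. The sulfur atoms and the ethyl group stay where they are drawn, so the change is confined to three atoms: Si1, Si6 and H6. H6 is the one atom that changes partner, being bonded to Si6 on the left and to Si1 on the right. Si1 receives both new bonds, and Si6 exchanges H6 for Si1 as a neighbour. The rest of this account stays with these three atoms along the path.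

Throughout, unless the sentence names something else, read every energy as electronic energy at B3LYP-D3(BJ)/def2-SVP in the gas phase and every barrier as measured from the complex of the two partners. Here the bond orders are of Wiberg's kind, in the IAO basis. Three distances describe these atoms, Si1-Si6, Si1-H6 and Si6-H6, each with its bond order, and the point at 1% of the stretch of the path in which the bonds change has an electronic energy at B3LYP-D3(BJ)/def2-SVP in the gas phase of 5.6 kcal/mol above the complex of the two partners, with 3.43 Å for Si1-Si6 (bond order 0.04), 2.51 Å for Si1-H6 (0.05), 1.49 Å for Si6-H6 (0.90). The path runs in one stage. Where on this path does the transition state lie? The transition state is reached at 79% of the stretch of the path in which the bonds change. How high does it stand? The computed climb is a barrier of 20.2 kcal/mol at B3LYP-D3(BJ)/def2-SVP in the gas phase, in electronic energy, above the complex of the two partners, and right beside it stands a barrier of 16.8 kcal/mol at ωB97M-V/def2-TZVP//B3LYP-D3(BJ)/def2-SVP in the gas phase, in electronic energy, above the complex of the two partners. How far have the three bonds come there? At the transition state the three forming and breaking bonds stand, on average, at 64% of their change in bond order; under 40% counts as early and over 60% as late, so it is late; the per cent of the stretch measures something else, the place on the way. And how do the two bonds to H6, Si1-H6 and Si6-H6, compare there? At the transition state, Si1-H6 and Si6-H6 are about equally far along.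

The next place to look at is H6, between Si1 and Si6. Further on, the point at 99% of the stretch of the path in which the bonds change has an electronic energy at B3LYP-D3(BJ)/def2-SVP in the gas phase of 12.1 kcal/mol above the complex of the two partners, with 2.35 Å for Si1-Si6 (bond order 0.87), 1.53 Å for Si1-H6 (0.87), 2.33 Å for Si6-H6 (0.05). The path goes on beyond the point at 99% of that stretch: the energy there is still 36.3 kcal/mol above the minimum at the product end of the path. The step as drawn has a reaction energy of -24.2 kcal/mol at B3LYP-D3(BJ)/def2-SVP in the gas phase, in electronic energy, between the minima at the two ends of the path.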